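`C/[N:2]=[CH:3]/[O:8][CH:9]=O>>C[N:2]([CH:3]=[O:8])[CH:9]=O`

`C/[N:2]=[CH:3]/[O:8][C:9](=O)CC#N>>C[N:2]([CH:3]=[O:8])[C:9](=O)CC#N`

Read from left to right, both reactions drawn here are of one class: each is a Mumm rearrangement.

Both reactions start from the same stretch of atoms: a methyl group on N2, a double bond from N2 to C3, a hydrogen on C3, and O8 linking C3 to the carbonyl carbon C9. In the hydrogen member and in the cyanomethyl member alike, the new bond N2-C9 forms and the bond O8-C9 breaks, so the acyl group ends up on nitrogen. C3-O8 rises to a double bond and C3-N2 drops to a single bond. The one group that differs sits directly on C9, the atom that gains one bond and loses another: a hydrogen in the hydrogen member, and in the cyanomethyl member a methylene carbon carrying a cyano group. Each product has N2 bearing the methyl group and two carbonyl carbons, C3 and C9. The hydrogen member ends with two formyl groups on nitrogen, the cyanomethyl member with one formyl group and one cyanoacetyl group.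

Each structure is the one optimised in the gas phase, with the solvent model added by a single-point calculation; the numbers compared are electronic energies at B3LYP-D3(BJ)/def2-SVP; the two barriers have the same kind of zero: the reactant at its lowest located minimum; two barriers that lie 1.0 kcal/mol or less apart count as too close to call.

For the hydrogen member the barrier in the gas phase is 22.8 kcal/mol, for the cyanomethyl member it is 19.1 kcal/mol: the two lie 3.7 kcal/mol apart, and the cyanomethyl member has the lower barrier.

In a conductor-like polarizable continuum model of acetonitrile one finds a barrier of 21.0 kcal/mol for the hydrogen member and of 16.9 kcal/mol for the cyanomethyl member; the cyanomethyl member's is the lower by 4.1 kcal/mol.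

With the change of medium the hydrogen member's barrier moves by -1.8 kcal/mol and the cyanomethyl member's by -2.2 kcal/mol; with its sign, as the cyanomethyl member's barrier less the hydrogen member's, the gap reads -3.7 kcal/mol and then -4.1 kcal/mol: a move of 0.4 kcal/mol.

Across 141 counted pairs of 117 reactions in this class, a gap moves by 0.5 kcal/mol in the median where a barrier moves by 0.7 kcal/mol (sizes alone), and by 1.1 kcal/mol or less in eight pairs of ten; among the 74 pairs with a called gap in the gas phase the order is the same in the conductor-like model of acetonitrile for 55, the other way round for none and too close to call for 19; this pair is among those counted.

When a further pair of the class is taken up, the gap in the gas phase carries over to the conductor-like model of acetonitrile as it is, within 1.1 kcal/mol in eight cases of ten; against a gap's 0.5 kcal/mol, a barrier's own median move is 0.7 kcal/mol: more, but not twice as much; what is counted is what the change of medium does to a pair's gap, not the error of the continuum model.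

With 0.4 kcal/mol, the move of this pair's gap lies within the allowance of 1.1 kcal/mol; and the order stands: the lower barrier is the cyanomethyl member's in the gas phase and in the conductor-like model of acetonitrile.

How often such an estimate holds was counted on some computed cases of the class; for further cases it may hold less often.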